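The reactant `C/[CH:7]=[CH:1]\[CH2:8][O:4]/[CH:5]=[CH:6]/c1cccnc1` is an open chain in which the ether oxygen O4 links two unsaturated pieces. On one side O4 is bonded to C5, which is doubly bonded to C6, and C6 carries a pyridyl ring. On the other side O4 is bonded to the methylene carbon C8, which is joined to C1, and C1 is doubly bonded to C7, the carbon that bears a methyl group. In the product `C[C@H:7]([CH:1]=[CH2:8])[C@H:6](c1cccnc1)[CH:5]=[O:4]` the chain is reconnected. C6-C7 forms, and O4-C8 breaks. C5-O4 rises to a double bond, that of an aldehyde, and C8-C1 rises to a double bond at the end of the chain. C6-C5 drops to a single bond, and C1-C7 drops to a single bond. The six reacting atoms form a ring of six atoms at the transition state, and the path treated in this discussion is the one whose ring has the boat shape.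

From the structures alone a forecaster worked toward four guesses. The forecaster reasoned that the pyridyl group on C6 would stabilise the transition state and so bring the barrier below that of an unsubstituted ether of this kind. The methyl group on C7 was expected to count for little. The boat shape was expected to cost something relative to a chair, and the forecaster thought that this penalty would restore what the pyridyl group had taken away. The forecaster argued that the product gains a strong carbonyl bond, so the transition state should come early. The forecaster assumed that the pyridyl group supports the bond-forming terminus, so C6-C7 should change before O4-C8. It reasoned that the path would pass through a single transition state, with no intermediate on the way.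

Two conventions are needed before the path is followed. For the energies, unless something else is named, an energy here is an electronic energy at B3LYP-D3(BJ)/def2-SVP in the gas phase, and a barrier is counted from the minimum at the reactant end of the path. For the bonds, bond orders are Wiberg bond orders in the IAO basis.

The place to look on the way up is the pair of bonds at the two ends of the ring, the oxygen-methylene link and the gap between the two substituted carbons: 26% into the stretch of the path in which the bonds change, the electronic energy at B3LYP-D3(BJ)/def2-SVP in the gas phase stands at 27.9 kcal/mol above the minimum at the reactant end of the path; C6-C7 is 2.65 Å long (bond order 0.11), O4-C8 is 1.88 Å long (0.52). The location of the saddle point comes next, and the transition state comes at 39% of the stretch of the path in which the bonds change. Regarding that position, the blind forecast that the transition state would be early does not hold: judged by how far the bond changes have come, the transition state is central. At the top of the path the calculation finds a barrier of 29.7 kcal/mol in electronic energy above the minimum at the reactant end of the path at B3LYP-D3(BJ)/def2-SVP in the gas phase. A single-point evaluation on the same geometry yields a barrier of 36.3 kcal/mol in electronic energy above the minimum at the reactant end of the path at ωB97M-V/def2-TZVP//B3LYP-D3(BJ)/def2-SVP in the gas phase. The blind forecast of 30.0 kcal/mol for the barrier in electronic energy above the minimum at the reactant end of the path at B3LYP-D3(BJ)/def2-SVP in the gas phase came out 0.3 kcal/mol too high, which counts as a hit.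

Beyond the saddle point the same two distances remain the quantities to watch, now with attention to the carbon-carbon contact: 77% into the stretch of the path in which the bonds change, the electronic energy at B3LYP-D3(BJ)/def2-SVP in the gas phase stands at 18.8 kcal/mol above the minimum at the reactant end of the path; C6-C7 is 2.04 Å long (bond order 0.65), O4-C8 is 2.44 Å long (0.05). The midpoints of the two changes locate them relative to one another: O4-C8 is half changed at 29% of the stretch of the path in which the bonds change, and C6-C7 is half changed at 62% of that stretch. On the sequence of the two bonds, the blind forecast that C6-C7 would change before O4-C8 along the path does not hold: along the path C6-C7 lags behind O4-C8. As to the form of the path as a whole, the forecast that the path would run in one stage holds: the path runs in one stage.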